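Which bonds have to be made and broken to pass from the left side to the right side of `CCOC(=O)c1ccc([N:1]2[CH2:7][C:3]2(C#N)C#N)cc1>>CCOC(=O)c1ccc([N+:1](=[CH2:7])[C-:3](C#N)C#N)cc1`? C3-C7 breaks, and N1-C7 rises to a double bond. Every other bond stands in the product as it stands in the reactant. The step drawn here, read from left to right, is a ring opening of an aziridine to an azomethine ylide.

What is the reactant? It is an ethyl benzoate whose benzene ring bears, opposite the ester group, the nitrogen of a three-membered ring. That ring holds one nitrogen and two carbons.

Where do the labelled atoms sit? N1 is the ring nitrogen. It has three single bonds, to the benzene ring, to C7 and to C3, and it bears no formal charge. C7 is the methylene carbon of the ring, with two hydrogens. C3 is the other ring carbon, and its remaining two bonds go to two cyano groups.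

What stands at the two ends of the bond that breaks? C3-C7 joins a carbon with two cyano groups to a carbon with two hydrogens. The benzene ring, which bears the ester group, stands on N1, one bond away from the ring carbons.

What is new in the product, `[CH2:7]=[N+:1](c1ccc(C(=O)OCC)cc1)[C-:3](C#N)C#N`? The three-membered ring is gone, and C7, N1 and C3 form an open chain. N1 bears a formal positive charge and a double bond to C7, and C3 bears a formal negative charge beside its two cyano groups.

How many molecules take part? One stands on each side, with the same atoms, and the two formal charges of the product cancel.

Barriers from the reactant at its lowest located minimum, in electronic energy, in the gas phase, on geometries optimised at B3LYP-D3(BJ)/def2-SVP. From B3LYP-D3(BJ)/def2-SVP to B3LYP-D3(BJ)/def2-TZVP this step's barrier goes from 24.6 kcal/mol to 25.2 kcal/mol: by +0.6 kcal/mol. Eight of ten of the 57 steps of its class computed alike show a move between 0.0 kcal/mol and +0.6 kcal/mol, with a median of +0.6 kcal/mol: this step lies at the upper edge of that span. The barrier at B3LYP-D3(BJ)/def2-SVP with the class's median added came within 0.6 kcal/mol of the barrier at B3LYP-D3(BJ)/def2-TZVP in eight of ten or more of these steps: allow for as much on a next step of the class. On this step itself 24.6 kcal/mol with the median added gives 25.2 kcal/mol, 0.0 kcal/mol from the 25.2 kcal/mol at B3LYP-D3(BJ)/def2-TZVP: within that allowance. With the geometries unchanged, a better level, ωB97M-V/def2-TZVP, gives this step a barrier of 32.8 kcal/mol.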